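`CC(C)(C)[C:2]([CH:6]=[CH2:5])=[CH2:1].N#C[C:4]#[CH:3]>>CC(C)(C)[C:2]1=[CH:6][CH2:5][C:4](C#N)=[CH:3][CH2:1]1`

`C[C:2]([CH:6]=[CH2:5])=[CH2:1].N#C[C:4]#[CH:3]>>C[C:2]1=[CH:6][CH2:5][C:4](C#N)=[CH:3][CH2:1]1`

Each of the two reactions drawn here, read from left to right, is a Diels-Alder reaction with an alkyne as the dienophile.

One swap separates the two drawings: the tert-butyl member has a tert-butyl group on C2 where the methyl member has a methyl group. Each diene is a conjugated chain of four carbons, C1, C2, C6 and C5. C1 and C5 are the methylene ends, and C2 and C6 are the inner carbons, with C2 carrying the group and C6 a hydrogen. The methyl member's diene is isoprene. The partner is the same molecule in both reactions: cyanoacetylene, a terminal alkyne with a hydrogen on C3 and a cyano group on C4.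

Now the bonds, alike for both members. Two bonds form, C5-C4 and C1-C3, and none breaks. C2-C1 drops to a single bond, as does C5-C6. C6-C2 rises to a double bond, and the triple bond C4-C3 drops to a double bond. The changed group stands on C2, which is in neither new bond; C2 is bonded directly to C1, one end of the new bond C1-C3.

Each product is a cyclohexadiene, a six-membered ring of carbons with the double bonds C6-C2 and C4-C3 separated by the methylene carbons C1 and C5. The group on C2 and the cyano group on C4 stand opposite each other across the ring.

A gap is called only where it is larger than 1.0 kcal/mol; every barrier below is an electronic energy in the gas phase; a barrier means, for both members, the height above the separated molecules; the energies at both levels rest on the geometries optimised at B3LYP-D3(BJ)/def2-SVP.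

At M06-2X/def2-TZVP the calculation gives 16.8 kcal/mol for the tert-butyl member and 19.3 kcal/mol for the methyl member; the tert-butyl member's is the lower by 2.5 kcal/mol.

At ωB97M-V/def2-TZVP one finds a barrier of 17.6 kcal/mol for the tert-butyl member and of 19.9 kcal/mol for the methyl member, a gap of 2.3 kcal/mol with the tert-butyl member as the lower.

Between M06-2X/def2-TZVP and ωB97M-V/def2-TZVP the two barriers move by +0.8 kcal/mol (the tert-butyl member) and +0.6 kcal/mol (the methyl member): the gap (the methyl member's barrier less the tert-butyl member's) goes from +2.5 kcal/mol to +2.3 kcal/mol and so moves by 0.2 kcal/mol.

Across 248 counted pairs of 278 reactions in this class, a single barrier moves by a median of 0.4 kcal/mol, the gap of a pair by a median of 0.2 kcal/mol, signs left aside; eight of ten gaps stay within 0.4 kcal/mol; of the 150 pairs with a called gap at M06-2X/def2-TZVP the order is the same at ωB97M-V/def2-TZVP for 142, the other way round for none and too close to call for 8; this pair is one of those counted.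

Should a further pair of this class come up, the estimate of the gap at ωB97M-V/def2-TZVP is the gap at M06-2X/def2-TZVP, to within 0.4 kcal/mol in eight cases of ten; the barriers themselves move at least twice as far: 0.4 kcal/mol in the median against 0.2 kcal/mol; how true either level is lies outside these numbers.

The gap of this pair moves by 0.2 kcal/mol, which lies within the 0.4 kcal/mol that covers eight cases of ten; and the order stands: the lower barrier is the tert-butyl member's at M06-2X/def2-TZVP and at ωB97M-V/def2-TZVP.

How often such an estimate holds was counted on some computed cases of the class; for further cases it may hold less often.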